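Faced with `C[c:6]1[n:3][n:5][cH:4][n:7][n:9]1.C/[CH:8]=[CH:2]/[N+](=O)[O-]>>C[C@@:6]12[N:3]=[N:5][C@@H:4]([N:7]=[N:9]1)[C@@H:8](C)[C@@H:2]2[N+](=O)[O-]`, the forecaster thought that the six-membered ring of four nitrogens and two carbons would act as an electron-poor partner for the alkene with its nitro group.

As drawn, from left to right, this step is a Diels-Alder reaction of an azine with an alkene.

Here partner A is `C[c:6]1[n:3][n:5][cH:4][n:7][n:9]1`, which bears N3, C4, N5, C6, N7 and N9, and partner B is `C/[CH:8]=[CH:2]/[N+](=O)[O-]`, which bears C2 and C8. In partner A, C6 bears a methyl group and C4 a hydrogen. In partner B, C8 bears a methyl group and C2 the nitro group. The bonds C6-C2 and C4-C8 form, the C2-C8 double bond becomes single, and the drawn product is bicyclic, with N3-N5 and N9-N7 as its two nitrogen-nitrogen double bonds.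

The forecaster reasoned that such a ring wants an electron-rich partner. It expected the nitro group to drain the alkene and leave a large frontier orbital gap. The methyl group on C8 was thought to offset this only slightly. The methyl group on C6 and the nitro group on C2 would meet at the same forming bond, and that contact should add to the barrier.

The forecaster expected the two forming bonds to be quite unequal. C4 should be the most electrophilic ring carbon because it carries no substituent. The forecaster mistook C8, with its methyl group beside it and the nitro group on its neighbour, for the more nucleophilic alkene carbon, though the nitro group in fact makes C8 the electrophilic one. On that premise, C4-C8 should be the shorter bond at the transition state. C6-C2 would join two substituted carbons and should stay the longer of the two. The forecaster judged that a concerted path should keep the transition state central.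

In the calculation, the path has a single stage. The optimised transition state has C6-C2 measuring 2.18 Å at the transition state.

The forecast of 2.45 Å for C6-C2 came out 0.27 Å too long.

The second new bond in that structure appears with C4-C8 measuring 2.06 Å.

The forecast of 2.15 Å for C4-C8 came out 0.09 Å too long, which counts as a hit.

For scale, the same two bonds reach C6-C2 measuring 1.56 Å at the product end of the path and C4-C8 measuring 1.56 Å.

Turning to bond orders, by bond order is meant the Wiberg bond order in the IAO basis, by charge the IAO charge, at B3LYP-D3(BJ)/def2-SVP. The forming bonds show a C6-C2 bond order of 0.36 at the transition state and a C4-C8 bond order of 0.41. The ring bonds at C6 show a C6-N9 bond order of 1.20 and a C6-N3 bond order of 1.20. The ring bonds at C4 show an N7-C4 bond order of 1.20 and an N5-C4 bond order of 1.22. Elsewhere the structure has an N9-N7 bond order of 1.62, an N3-N5 bond order of 1.63 and a C2-C8 bond order of 1.40.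

How far have the new bonds come? C6-C2 has made 38% of its change in bond order, and C4-C8 has made 44% of its change in bond order. On average the two forming bonds stand at 41% of their change in bond order. The calculation assigns the step a synchronicity of 0.93 at the transition state.

The blind forecast that the transition state would be central holds: this is a central transition state.

Between the two molecules, partner A has taken up 0.04 e of charge at the transition state, and partner B has given up 0.04 e of charge at the transition state.

The energies remain, and unless something else is named, an energy here is an electronic energy at M06-2X/def2-TZVP on geometries from B3LYP-D3(BJ)/def2-SVP in the gas phase, and a barrier is counted from the separated molecules. Reshaping the partners carries a cost, and the electronic distortion energy of partner B at B3LYP-D3(BJ)/def2-SVP in the gas phase, 13.6 kcal/mol, is smaller than that of partner A, 21.6 kcal/mol. The 21.6 kcal/mol of electronic energy to distort partner A, the 13.6 kcal/mol of electronic energy to distort partner B and the electronic interaction energy of -22.5 kcal/mol between them add up to the barrier of 12.7 kcal/mol in electronic energy above the separated molecules at B3LYP-D3(BJ)/def2-SVP in the gas phase. Across the whole step the calculation gives a -18.5 kcal/mol reaction energy in electronic energy between the separate, relaxed molecules of the two sides at M06-2X/def2-TZVP//B3LYP-D3(BJ)/def2-SVP in the gas phase. For the height of the saddle point it gives a barrier of 17.1 kcal/mol in electronic energy above the separated molecules at M06-2X/def2-TZVP//B3LYP-D3(BJ)/def2-SVP in the gas phase.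

The blind forecast of 26.0 kcal/mol for the barrier in electronic energy above the separated molecules at M06-2X/def2-TZVP//B3LYP-D3(BJ)/def2-SVP in the gas phase came out 8.9 kcal/mol too high.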